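`C[N+:2](C)([CH2:8][CH3:9])[CH-:1]CC#N`

H9-C1 has to form, and both H9-C9 and C8-N2 have to break, in `C[N+:2](C)([CH2:8][CH3:9])[CH-:1]CC#N>>[CH2:9]=[CH2:8].C[N:2](C)[CH2:1]CC#N`. As drawn, from left to right, this step is an alpha',beta elimination of a free ammonium ylide over five centres, the ylide carbon taking the beta hydrogen, giving an alkene and a tertiary amine. In the reactant `[CH3:9][CH2:8][N+:2](C)(C)[CH-:1]CC#N`, N2 bears the formal positive charge and four carbon substituents: two methyl groups, C8 and C1. C1 bears the formal negative charge, one hydrogen and a cyanomethyl group. C8 is the methylene end of an ethyl group whose methyl carbon, C9, holds H9 beside two other hydrogens. The five centres are H9, C1, N2, C8 and C9. C9-C8 rises to a double bond. The alkene product is `[CH2:9]=[CH2:8]`, with two hydrogens on each of C8 and C9. The amine product is `C[N:2](C)[CH2:1]CC#N`, in which N2 is neutral and bonded to two methyl groups and C1. C1 is neutral there as well and holds two hydrogens, the former H9 among them. A solvent model enters by single points alone, on the geometries optimised in the gas phase; the barriers told here are electronic energies, all at B3LYP-D3(BJ)/def2-SVP; every barrier is taken from the reactant at its lowest located minimum. This step has a barrier of 10.3 kcal/mol in the gas phase and one of 12.3 kcal/mol in a conductor-like polarizable continuum model of toluene, and the shift is +2.0 kcal/mol. With 35 steps of this class counted, eight of ten shifts lie from +2.4 kcal/mol to +4.3 kcal/mol, around a median of +3.4 kcal/mol; this step belongs to those counted and lies below that span. For a further step that belongs to this class, the estimate of the barrier in the conductor-like model of toluene is the value in the gas phase plus 3.4 kcal/mol, in most cases within 1.0 kcal/mol (so far does the span reach from its median); the margin takes up the spread of the shift: how near a continuum model comes to a real solvent is another matter. On the present step 10.3 kcal/mol plus 3.4 kcal/mol comes out at 13.7 kcal/mol; in the conductor-like model of toluene the calculation finds 12.3 kcal/mol, so that 1.4 kcal/mol lies between the two, outside the margin; the barrier in the gas phase, left as it is, lies 2.0 kcal/mol from the value computed in the conductor-like model of toluene.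

How often such an estimate holds was counted on some computed cases of the class; for further cases it may hold less often.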